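What does the step `O=[C:7]=[CH:4]F.CC(C)[CH:9]=[O:6]>>CC(C)[C@H:9]1[C@H:4](F)[C:7](=O)[O:6]1` do to its atoms, and how high is its barrier in each setting of the calculation? C4-C9 and C7-O6 have to be made, and these are the two bonds that form. Nothing has to be broken outright: C4-C7 drops to a single bond and C9-O6 drops to a single bond, so each of the two double bonds involved survives as a single link.

Start with the partners as drawn. In the ketene `O=[C:7]=[CH:4]F` the central carbon C7 carries a double bond to its own oxygen and a double bond to C4, and C4 carries the fluorine and one hydrogen. In the aldehyde `CC(C)[CH:9]=[O:6]` the carbon C9 carries the isopropyl group and one hydrogen, and its double bond goes to O6. The labels say how the partners join: the fluorine-bearing carbon of the ketene bonds to the aldehyde carbon, and the central carbon of the ketene bonds to the aldehyde oxygen.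

The product `CC(C)[C@@H:9]1[O:6][C:7](=O)[C@H:4]1F` holds a four-membered ring of three carbons and one oxygen. Going round it from C9, the atoms are O6, C7 and C4, and then C9 again. C9 now holds the isopropyl group, its hydrogen, O6 and C4. C4 holds the fluorine, its hydrogen, C7 and C9. C7 keeps its double bond to the oxygen outside the ring and is bonded to O6, so it is the carbonyl carbon of a cyclic ester. C4 and C9 each hold four different groups, so the step creates two stereocentres, and the product is drawn as one stereoisomer.

The step passes one saddle point on its way to the ring, and the height of that point is what the structures leave open.

No structure was relaxed in a solvent: each number there rests on single points at the gas-phase geometries and is set against the gas phase; energies are electronic, at B3LYP-D3(BJ)/def2-SVP, the barrier counted from the complex of the two partners; 0.5 kcal/mol or less counts as about the same. For this step the calculation arrives at a barrier of 15.0 kcal/mol in the gas phase. In acetonitrile the conductor-like model lowers the barrier by 2.0 kcal/mol and SMD lowers it by 2.6 kcal/mol. In toluene the conductor-like model lowers the barrier by 1.0 kcal/mol and SMD lowers it by 1.4 kcal/mol. Acetonitrile leaves the barrier 1.0 kcal/mol below where toluene leaves it, both in the conductor-like model. The charges are IAO charges. The labelled atoms are, as drawn, the ketene carbons C4 and C7 and the aldehyde atoms C9 and O6: at them C4-C9 and C7-O6 form, and C4-C7 and C9-O6 drop to single bonds. At the transition state the labelled atoms bear about as much charge, signs aside, as at the reactant end of the path. Of every 100 steps computed alike whose labelled atoms bear about as much charge, signs aside, at the transition state, acetonitrile in the conductor-like model lowers the barrier in 51, leaves it about the same in 33 and raises it in 16: this step is one of the 51 with the lower barrier; in SMD acetonitrile lowers this step's barrier.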